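Of the bonds that this step must make, which has come further at the transition state? The step is `CCC/[CH:1]=[N+:3]1\CCC(=O)[N-:2]1.C[N:5]=[CH2:9]>>CCC[C@@H:1]1[N:3]2CCC(=O)[N:2]2[N:5](C)[CH2:9]1`. The step drawn here, read from left to right, is a 1,3-dipolar cycloaddition of an azomethine imine to an imine. This way round is one of two ways in which these two partners could add; calculation alone does not settle which way such partners take in an experiment. In this case, partner A is `CCC/[CH:1]=[N+:3]1\CCC(=O)[N-:2]1`, which bears C1, N2 and N3, and partner B is `[CH2:9]=[N:5]C`, which bears N5 and C9.

Partner A carries its positive formal charge on N3 and its negative formal charge on N2, and these two nitrogens are bonded to each other inside a five-membered ring. A propyl group and a hydrogen sit on C1, which is doubly bonded to N3, and a carbonyl group stands next to N2. In partner B, C9 is a methylene end doubly bonded to N5, and N5 bears a methyl group. Reading across the arrow, C1-C9 forms and N2-N5 forms, while C1-N3 and C9-N5 each drop to a single bond. The product holds two five-membered rings that share a nitrogen-nitrogen bond.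

Several questions stand open. Do the two new bonds arise in one passage over a single saddle point, or does an intermediate lie between? How far has each come at the top? Does charge pass from one partner to the other, and in which direction?

The optimised saddle point has a single imaginary frequency of 403i cm-1 and 1.87 Å for C1-C9 and 2.40 Å for N2-N5 at the transition state. Against these distances stand a C1-C9 distance of 1.53 Å at the product end of the path and an N2-N5 distance of 1.42 Å. The shape of this transition state is endo: the methyl group on N5 points to the side of the dipole's middle atom, N3. By bond order is meant the Wiberg bond order in the IAO basis, by charge the IAO charge, at B3LYP-D3(BJ)/def2-SVP. The path runs in one stage, and along the path C1-C9 changes before N2-N5. At the saddle point itself, at the transition state, C1-C9 is further along than N2-N5, because the bond order of N2-N5 at the transition state, 0.26, is smaller than that of C1-C9, 0.56. Counted as progress, C1-C9 has covered 57% of the way to its product bond order at the transition state, and N2-N5 has covered 26% of the way to its product bond order. The two forming bonds have made 42% of their change in bond order on average, and the saddle point is central. The bonds drawn double in the partners stand at a bond order of 1.22 for C1-N3 at the transition state and a bond order of 1.45 for C9-N5. Of the stretching of the two forming bonds in the imaginary mode, C1-C9 makes up 81%.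

Which partner gives electrons? Partner A has given up 0.09 e of charge at the transition state, and partner B has taken up 0.09 e of charge at the transition state. Do the frontier orbitals mark out one direction for that flow? The gap from the HOMO of partner A to the LUMO of partner B at B3LYP-D3(BJ)/def2-SVP, 5.6 eV, and the gap from the HOMO of partner B to the LUMO of partner A at B3LYP-D3(BJ)/def2-SVP, 5.5 eV, are about the same.

How high does this structure stand? The level is ωB97M-V/def2-TZVP//B3LYP-D3(BJ)/def2-SVP in the gas phase, the energies are given in electronic energy and a barrier is counted from the separated molecules, unless something else is named. The calculation gives a 21.2 kcal/mol barrier in electronic energy above the separated molecules at ωB97M-V/def2-TZVP//B3LYP-D3(BJ)/def2-SVP in the gas phase. Where does the step end? Past the saddle point comes a -17.7 kcal/mol reaction energy in electronic energy between the separate, relaxed molecules of the two sides at ωB97M-V/def2-TZVP//B3LYP-D3(BJ)/def2-SVP in the gas phase.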